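The step is drawn as `C[C:1](=[S:9])[O:4][c:2]1ccccc1Oc1ccccc1>>C[C:1]([S:9][c:2]1ccccc1Oc1ccccc1)=[O:4]`. On the left, C1 carries a methyl group, a double bond to S9 and a single bond to O4. O4 links C1 to C2, a carbon of a benzene ring, and the ring atom next to C2 bears a phenoxy group. On the right, S9 stands on C2, and C1 carries the methyl group, S9 and a double bond to O4.

The step drawn here, read from left to right, is a 1,3 shift of an aryl group from oxygen to sulfur in O-aryl thiono compounds.

Which bonds have to change? C2-S9 forms and C2-O4 breaks. O4-C1 rises to a double bond, and C1-S9 drops to a single bond.

How high is the saddle point between these two structures? The setting, unless another is named: electronic energy, ωB97M-V/def2-TZVP//B3LYP-D3(BJ)/def2-SVP, the gas phase, with a barrier measured from the reactant at its lowest located minimum. The calculation finds a barrier of 44.1 kcal/mol at ωB97M-V/def2-TZVP//B3LYP-D3(BJ)/def2-SVP in the gas phase, in electronic energy, above the reactant at its lowest located minimum.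

Does that figure stay put when the kind of energy changes? With zero-point energy included, the climb stands at a barrier of 42.4 kcal/mol at ωB97M-V/def2-TZVP//B3LYP-D3(BJ)/def2-SVP in the gas phase, in electronic energy with zero-point energy, above the reactant at its lowest located minimum. Enthalpy gives a barrier of 42.4 kcal/mol at ωB97M-V/def2-TZVP//B3LYP-D3(BJ)/def2-SVP in the gas phase, in enthalpy, above the reactant at its lowest located minimum. Free energy in its harmonic form comes to a barrier of 42.6 kcal/mol at ωB97M-V/def2-TZVP//B3LYP-D3(BJ)/def2-SVP in the gas phase, in free energy (harmonic, 1 atm), above the reactant at its lowest located minimum. As a shift, the barrier, counted from the reactant at its lowest located minimum, falls by 1.5 kcal/mol when free energy (harmonic, 1 atm) takes the place of electronic energy at B3LYP-D3(BJ)/def2-SVP in the gas phase.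

What does the treatment of the low modes do? Treated after Grimme, they give a barrier of 42.4 kcal/mol at ωB97M-V/def2-TZVP//B3LYP-D3(BJ)/def2-SVP in the gas phase, in free energy (low modes after Grimme, 1 atm), above the reactant at its lowest located minimum. The matching shift reads the same way: the barrier, counted from the reactant at its lowest located minimum, falls by 1.7 kcal/mol when free energy (low modes after Grimme, 1 atm) takes the place of electronic energy at B3LYP-D3(BJ)/def2-SVP in the gas phase.

One choice remains within the free energy. The standard state of a free energy for a dissolved species is the fixed reference concentration at which that free energy is quoted. On that footing, the harmonic treatment gives a barrier of 42.6 kcal/mol at ωB97M-V/def2-TZVP//B3LYP-D3(BJ)/def2-SVP in the gas phase, in free energy (harmonic, 1 M), above the reactant at its lowest located minimum. The Grimme treatment on the same footing gives a barrier of 42.4 kcal/mol at ωB97M-V/def2-TZVP//B3LYP-D3(BJ)/def2-SVP in the gas phase, in free energy (low modes after Grimme, 1 M), above the reactant at its lowest located minimum.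

From which point is the climb counted? The figures so far start from the reactant at its lowest located minimum. The minimum at the reactant end of the path is a starting point of its own, and from it the calculation places the saddle point at a barrier of 44.1 kcal/mol at ωB97M-V/def2-TZVP//B3LYP-D3(BJ)/def2-SVP in the gas phase, in electronic energy, above the minimum at the reactant end of the path.

Where does the step lead, once S9 stands on C2?

The step has a reaction energy of -13.3 kcal/mol at ωB97M-V/def2-TZVP//B3LYP-D3(BJ)/def2-SVP in the gas phase, in electronic energy, between the minima at the two ends of the path.

It also has a reaction energy of -11.9 kcal/mol at B3LYP-D3(BJ)/def2-SVP in the gas phase, in electronic energy, between the minima at the two ends of the path.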